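Which bonds change when this one molecule comes apart into two, and what barrier does the step carry? Read off the drawing of `C[O:3][CH:7](N)[CH:4](C)[C:9]#N>>C/[CH:4]=[CH:7]\N.C[O:3][C:9]#N`, C7 carries the methoxy oxygen O3, an amino group and one hydrogen, and its neighbour C4 carries a methyl group, one hydrogen and the cyano carbon C9. A carbon-oxygen bond forms, a carbon-carbon bond breaks, a carbon-oxygen bond breaks and a carbon-carbon single bond becomes a double bond: this step and the other members of its class, steps that start from one molecule, taken from two public data sets and computed anew, share this pattern of bonds. Of a structure only the changing bonds, and which of them have an atom in common, decide on membership; 10 non-hydrogen atoms is the largest member's size. The reactant `C[O:3][CH:7](N)[CH:4](C)[C:9]#N` is an open-chain nitrile, and its O3 and C9 stand on neighbouring carbons, three bonds apart. Four bonds change in the same step. C7-O3 breaks and O3-C9 forms, which places the oxygen on the cyano carbon. C4-C9 breaks, and C7-C4 rises to a double bond. At the saddle point the reacting atoms O3, C7, C4 and C9 form a ring of four atoms. Of the two products, `C/[CH:4]=[CH:7]\N` is an alkene with the amino group on C7 and the methyl group on C4, drawn on the same side of the new double bond, and `C[O:3][C:9]#N` is methyl cyanate, in which O3 joins the methyl group to the cyano carbon C9. The two barriers told here count from the minimum at the reactant end of the path; in this class one molecule passes through the saddle point; all at B3LYP-D3(BJ)/def2-SVP in the gas phase, the geometries and harmonic frequencies too. A barrier with zero-point energy is the electronic barrier plus the change in the energy that vibrations retain at absolute zero. This step has an electronic barrier of 56.7 kcal/mol; with zero-point energy it stands at 54.4 kcal/mol: a correction of -2.3 kcal/mol. Among 325 steps of this class the correction runs from -4.3 kcal/mol to -2.0 kcal/mol in four cases of five, with -3.1 kcal/mol as its median; the step told here lies inside that range. On a further step of the class take 3.1 kcal/mol off the electronic barrier and keep a margin of 1.2 kcal/mol: that held in at least four of five counted steps. On this step the rule predicts 53.6 kcal/mol, the calculation finds 54.4 kcal/mol, 0.8 kcal/mol away, inside the margin.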